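Take the drawing first: which groups sit on the reacting atoms? For the dimethoxymethyl member the reaction is `[CH2:5]=[NH+:3][CH2-:6].COC(OC)/[CH:7]=[CH:2]\C>>COC(OC)[C@H:7]1[CH2:6][NH:3][CH2:5][C@H:2]1C`. In the cyclopentyl member the alkene is `C/[CH:2]=[CH:7]\C1CCCC1`, and the dipole is the same. C2 carries a methyl group in both members, and C7 carries the group that varies. Two bonds form, C5-C2 and C6-C7, closing a five-membered ring through N3, while C2-C7 and N3-C5 each drop to a single bond. The varied group stands on an atom that gains a bond.

What might such a group do to the barrier? The forecaster reasoned that the barrier would hang on how low the empty orbital of the alkene lay. From the structures one would expect the two oxygens of the dimethoxymethyl group to pull electron density out of the double bond, and that pull should lower this orbital. The forecaster thought the cyclopentyl group would push the orbital up. The forecaster judged that the two groups would be comparable in size. The forecaster concluded that the dimethoxymethyl member should have the lower barrier. The forecaster expected a small gap because inductive pull through one saturated carbon should be weak.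

Unless something else is named, barriers are counted from the separated molecules and given in electronic energy, in the gas phase, at ωB97M-V/def2-TZVP//B3LYP-D3(BJ)/def2-SVP. The blind forecast that the dimethoxymethyl member would have the lower barrier holds: the barrier in electronic energy above the separated molecules at ωB97M-V/def2-TZVP//B3LYP-D3(BJ)/def2-SVP in the gas phase for the cyclopentyl member, 2.0 kcal/mol, is higher than that for the dimethoxymethyl member, 0.9 kcal/mol. As for the size of the gap, the blind forecast of 1.5 kcal/mol for the gap by which the dimethoxymethyl member would lie below the other, both barriers taken in electronic energy above the separated molecules at ωB97M-V/def2-TZVP//B3LYP-D3(BJ)/def2-SVP in the gas phase, came out 0.4 kcal/mol too large, which counts as a hit.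

What, then, does the one group on C7 do to the barrier? The barrier in electronic energy above the separated molecules at ωB97M-V/def2-TZVP//B3LYP-D3(BJ)/def2-SVP in the gas phase of the cyclopentyl member lies 1.1 kcal/mol above that of the dimethoxymethyl member.

Does the saddle point itself differ? The group sits on C7. The bond to ask about next is C6-C7. C6-C7 at the transition state of the dimethoxymethyl member, 2.54 Å, is longer than that bond at the transition state of the cyclopentyl member, 2.49 Å. The other forming bond, C5-C2, starts from C2, the neighbour of C7. C5-C2 at the transition state of the cyclopentyl member, 2.48 Å, is shorter than that bond at the transition state of the dimethoxymethyl member, 2.52 Å.

Within each member, how do the two distances stand against each other? C5-C2 at the transition state of the dimethoxymethyl member, 2.52 Å, and C6-C7, 2.54 Å, are about the same. C5-C2 at the transition state of the cyclopentyl member, 2.48 Å, and C6-C7, 2.49 Å, are about the same.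

A distance alone settles little, and bond orders are the second measure to ask for. Bond orders are Wiberg bond orders in the IAO basis, at B3LYP-D3(BJ)/def2-SVP. C5-C2 and C6-C7 are about equally far along at the transition state of the dimethoxymethyl member, and at the transition state of the cyclopentyl member, C5-C2 and C6-C7 are about equally far along. The two members are about the same in the mean share of their change in bond order that the two forming bonds have made and the synchronicity, all at the transition state. Where on the path does the saddle point lie? The transition state is early in both members.

Where does the step end? The reaction energy in electronic energy between the separate, relaxed molecules of the two sides at ωB97M-V/def2-TZVP//B3LYP-D3(BJ)/def2-SVP in the gas phase for the dimethoxymethyl member, -72.9 kcal/mol, and that for the cyclopentyl member, -72.2 kcal/mol, are about the same.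

And what do the barriers come to at a second level? The barrier in electronic energy above the separated molecules at B3LYP-D3(BJ)/def2-SVP in the gas phase for the dimethoxymethyl member, -1.1 kcal/mol, and that for the cyclopentyl member, -0.2 kcal/mol, are about the same.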